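`Fc1cccc([N:4]=[N+:3]=[N-:9])c1.C[C:2]#[C:7]Br>>C[c:2]1[n:4](-c2cccc(F)c2)[n:3][n:9][c:7]1Br`

`CC(C)(C)[N:4]=[N+:3]=[N-:9].C[C:2]#[C:7]Br>>CC(C)(C)[n:4]1[n:3][n:9][c:7](Br)[c:2]1C`

The two reactions drawn here belong to one class: read from left to right, each is a 1,3-dipolar cycloaddition of an azide to an alkyne.

In both the 3-fluorophenyl member and the tert-butyl member the alkyne partner is the same molecule, with a methyl group on C2 and a bromine atom on C7, and the azide unit is the same chain of three nitrogen atoms, with N3 in the middle, N4 at the substituted end and N9 at the open end. In each reaction two bonds form: N4-C2 and N9-C7. No bond breaks as drawn; the C2-C7 triple bond and the N3-N9 link both remain, now as bonds of a ring. The one group that is changed sits directly on N4, an atom that gains a bond. In the 3-fluorophenyl member N4 carries a benzene ring through one of its carbons, with a fluorine atom meta to that carbon; in the tert-butyl member N4 carries a carbon that bears three methyl groups. Each product is a triazole, a five-membered ring of three nitrogens and two carbons. Around that ring run N4, N3, N9, C7 and C2, with the bromine on C7, the methyl group on C2 and the changed group on N4.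

Both members' barriers are counted from the separated molecules; at 1.0 kcal/mol or less a gap counts as too close to call; every barrier below is an electronic energy in the gas phase; each structure is the one optimised at B3LYP-D3(BJ)/def2-SVP, whatever the level of its energy.

For the 3-fluorophenyl member the barrier at B3LYP-D3(BJ)/def2-SVP is 16.2 kcal/mol, for the tert-butyl member it is 17.6 kcal/mol: the 3-fluorophenyl member has the lower barrier, by 1.4 kcal/mol.

The 3-fluorophenyl member's barrier stands at 19.0 kcal/mol and the tert-butyl member's at 20.9 kcal/mol at B3LYP-D3(BJ)/def2-TZVP; the gap is 1.9 kcal/mol, and the lower barrier is the 3-fluorophenyl member's.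

The change from B3LYP-D3(BJ)/def2-SVP to B3LYP-D3(BJ)/def2-TZVP moves the 3-fluorophenyl member's barrier by +2.8 kcal/mol and the tert-butyl member's by +3.3 kcal/mol; the gap between the two, counted as the tert-butyl member's barrier less the 3-fluorophenyl member's, changes from +1.4 kcal/mol to +1.9 kcal/mol, by 0.5 kcal/mol.

With 420 pairs of 327 reactions of this class counted, a gap moves by 0.3 kcal/mol in the median where a barrier moves by 3.9 kcal/mol (sizes alone), and by 0.7 kcal/mol or less in eight pairs of ten; the order that is called at B3LYP-D3(BJ)/def2-SVP, in 226 pairs, stands at B3LYP-D3(BJ)/def2-TZVP in 183, is turned round in 1 and is too close to call in 42; the count takes in this pair too.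

Where a further pair of the class comes in, the estimate of the gap at B3LYP-D3(BJ)/def2-TZVP is the gap at B3LYP-D3(BJ)/def2-SVP, to within 0.7 kcal/mol in eight cases of ten; the barriers themselves move at least twice as far: 3.9 kcal/mol in the median against 0.3 kcal/mol; the 0.7 kcal/mol comes from the spread of the gaps' moves and says nothing of the error of either level.

With 0.5 kcal/mol, the move of this pair's gap lies within the allowance of 0.7 kcal/mol; the 3-fluorophenyl member has the lower barrier at B3LYP-D3(BJ)/def2-SVP and at B3LYP-D3(BJ)/def2-TZVP alike: the order holds.

How often such an estimate holds was counted on some computed cases of the class; for further cases it may hold less often.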